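`CC[N:4]([SiH3:7])[C:8](C)=[O:2]>>CC/[N:4]=[C:8](\C)[O:2][SiH3:7]`

`COc1cccc([N:4]([SiH3:7])[C:8](C)=[O:2])c1>>COc1cccc(/[N:4]=[C:8](\C)[O:2][SiH3:7])c1`

As drawn, from left to right, either reaction is a 1,3-shift of a silyl group from nitrogen to oxygen.

One swap separates the two structures: the group on N4 is ethyl in the ethyl member and 3-methoxyphenyl in the 3-methoxyphenyl member. Each reactant is an acetamide with a silyl group on its nitrogen: N4 carries the varied group, the silyl silicon Si7 and the carbonyl carbon C8, and C8 carries a methyl group and the carbonyl oxygen O2. Now the bonds, the same for both members. Si7-O2 forms and Si7-N4 breaks, so the silicon ends up on the oxygen. As drawn, N4-C8 rises to a double bond and C8-O2 drops to a single bond. Note for later: the varied group sits directly on N4, a reacting atom at one end of the breaking bond. In the ethyl member that group is a two-carbon chain attached through its methylene carbon. In the 3-methoxyphenyl member it is a benzene ring attached through one ring carbon, with the methoxy group at the meta position of the ring, further off from the reacting atoms. The products are silyl imidates, with the silyl group on O2 and the varied group still in place on N4.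

Both members' barriers are counted from the reactant at its lowest located minimum; the geometries come from B3LYP-D3(BJ)/def2-SVP for both kinds of energy, the harmonic frequencies from the same level; which barrier is the lower is said only for gaps over 1.0 kcal/mol; every barrier below is computed at B3LYP-D3(BJ)/def2-SVP in the gas phase; the zero-point-corrected energy is the electronic energy plus the zero-point energy of the harmonic vibrations.

The barriers in electronic energy are 13.6 kcal/mol for the ethyl member and 12.2 kcal/mol for the 3-methoxyphenyl member; the gap is 1.4 kcal/mol, and the lower barrier is the 3-methoxyphenyl member's.

In the zero-point-corrected energy the barrier is 13.1 kcal/mol for the ethyl member and 12.2 kcal/mol for the 3-methoxyphenyl member; with 0.9 kcal/mol between the two, the barriers are too close to call.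

Between electronic energy and the zero-point-corrected energy the two barriers move by -0.5 kcal/mol (the ethyl member) and 0.0 kcal/mol (the 3-methoxyphenyl member); the gap, the 3-methoxyphenyl member's barrier less the ethyl member's, goes from -1.4 kcal/mol to -0.9 kcal/mol: a move of 0.5 kcal/mol.

For the 244 pairs counted in this class, which 171 reactions make up, a gap moves by 0.2 kcal/mol in the median where a barrier moves by 0.5 kcal/mol (sizes alone), and by 0.3 kcal/mol or less in eight pairs of ten; the order that is called in electronic energy, in 162 pairs, stands in the zero-point-corrected energy in 151, is turned round in none and is too close to call in 11; the count holds this pair too.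

As for a further pair of this class, the estimate of the gap in the zero-point-corrected energy is the gap in electronic energy, to within 0.3 kcal/mol in eight cases of ten; a barrier by itself moves by 0.5 kcal/mol in the median, at least twice as far as a gap (0.2 kcal/mol); none of these numbers says how accurate the harmonic treatment is.

This pair's gap moves by 0.5 kcal/mol, beyond the 0.3 kcal/mol that eight of ten keep; the pair's order, called in electronic energy, comes too close to call in the zero-point-corrected energy.

How often such an estimate holds was counted on some computed cases of the class; for further cases it may hold less often.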